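On the ketene side of `O=[C:7]=[CH2:8].FC[C:3]#[CH:5]>>O=[C:7]1[CH2:8][C:3](CF)=[CH:5]1`, the reacting atoms are C7 and C8. C7 carries the oxygen through a double bond and has C8 as its one other neighbour; C8 is a methylene end with two hydrogens. On the alkyne side the reacting atoms are C3 and C5, joined by a triple bond. C3 carries the fluoromethyl group, so the fluorine stands one carbon away from C3, on a carbon that takes no part in the bond changes. C5 is the terminal carbon and carries one hydrogen. As drawn, from left to right, this step is a [2+2] cycloaddition of a ketene with an alkyne to a cyclobutenone.

Which atom of the ketene meets which atom of the alkyne? C8 joins C3 in one new bond, and C7 joins C5 in the other. The methylene end of the ketene thus meets the alkyne carbon that bears the fluoromethyl group, and the carbon that bears the oxygen meets the alkyne carbon that bears hydrogen.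

What becomes of the multiple bonds already present? C8-C7 drops to a single bond. C5-C3 drops to a double bond. The carbon-oxygen double bond is drawn the same on both sides. Two bonds form and none breaks, and every atom of the two molecules stays in the product.

What is new in the product? A four-membered ring of carbon atoms closes. In it C7 bears the oxygen, C8 its two hydrogens, C3 the fluoromethyl group and C5 its hydrogen, with the ring's one carbon-carbon double bond between C3 and C5.

The geometries come from B3LYP-D3(BJ)/def2-SVP; the barriers, electronic energies in the gas phase, count from the separated molecules. The barrier of this step: 32.1 kcal/mol at M06-2X/def2-TZVP; 31.0 kcal/mol at ωB97M-V/def2-TZVP; the move, -1.1 kcal/mol. Among the 51 steps of its class computed alike the median move is -0.8 kcal/mol; between -1.4 kcal/mol and +0.3 kcal/mol lie eight of ten: this step lies inside that span. What to allow for on a next step of this class computed alike: 1.1 kcal/mol around the barrier at M06-2X/def2-TZVP with the class's median added, as in eight of ten or more of these steps. On this step itself 32.1 kcal/mol with the median added gives 31.3 kcal/mol, 0.3 kcal/mol from the 31.0 kcal/mol at ωB97M-V/def2-TZVP: within that allowance; taken as it is, the barrier at M06-2X/def2-TZVP misses that at ωB97M-V/def2-TZVP by 1.1 kcal/mol; this step is one of the 51 steps counted.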